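I begin with the drawing: `C[Si](C)(C)[c:6]1[cH:4][cH:2]o[cH:7]1.FC(F)[CH:3]=[O:1]>>C[Si](C)(C)[C:6]1=[CH:4][C@H:2]2O[C@@H:7]1[C@H:3](C(F)F)[O:1]2`. The furan ring carries a trimethylsilyl group on C6. C6 is bonded to C7 and to C4. C2 and C7 are the two ring carbons bonded to the ring oxygen. C3 is the aldehyde carbon and bears the difluoromethyl group, and O1 is its oxygen. I commit to the bond changes. C7-C3 forms. C2-O1 forms. C3-O1 drops to a single bond. C6-C4 rises to a double bond. C7-C6 and C4-C2 each drop to a single bond.

The step drawn here, read from left to right, is a hetero-Diels-Alder reaction of a diene with a heterodienophile.

How high is the climb? The forecaster reasoned that the furan ring must give up its stabilization. The forecaster thought the carbonyl pi bond strong, and it judged the new carbon-oxygen single bond only moderately strong. The forecaster expected an adduct lying below the separated molecules. The forecaster reasoned that the difluoromethyl group would make C3 more electrophilic. The forecaster judged that this activated aldehyde would ease the barrier.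

Now I fix the convention: unless the sentence names something else, read every energy as electronic energy at ωB97M-V/def2-TZVP on geometries from B3LYP-D3(BJ)/def2-SVP in the gas phase and every barrier as measured from the separated molecules. For the bare saddle point the calculation finds a barrier that comes to 16.7 kcal/mol in electronic energy above the separated molecules at ωB97M-V/def2-TZVP//B3LYP-D3(BJ)/def2-SVP in the gas phase. The blind forecast of 23.0 kcal/mol for the barrier in electronic energy above the separated molecules at ωB97M-V/def2-TZVP//B3LYP-D3(BJ)/def2-SVP in the gas phase was 6.3 kcal/mol too high.

I go on to the vibrations. Zero-point energy comes in, and I write down a barrier that comes to 18.6 kcal/mol in electronic energy with zero-point energy above the separated molecules at ωB97M-V/def2-TZVP//B3LYP-D3(BJ)/def2-SVP in the gas phase. Enthalpy is the next kind, and I note a barrier that comes to 17.7 kcal/mol in enthalpy above the separated molecules at ωB97M-V/def2-TZVP//B3LYP-D3(BJ)/def2-SVP in the gas phase. Then comes free energy, where I arrive at a barrier that comes to 32.5 kcal/mol in free energy (harmonic, 1 atm) above the separated molecules at ωB97M-V/def2-TZVP//B3LYP-D3(BJ)/def2-SVP in the gas phase.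

The treatment of low modes after Grimme gives each vibration an entropy between that of a harmonic oscillator and that of a free rotor, closer to the rotor the softer the vibration, while zero-point energy and enthalpy stay harmonic. With that treatment I arrive at a barrier that comes to 33.0 kcal/mol in free energy (low modes after Grimme, 1 atm) above the separated molecules at ωB97M-V/def2-TZVP//B3LYP-D3(BJ)/def2-SVP in the gas phase.

The standard state is the last thing I change. For the harmonic case I write a barrier that comes to 30.6 kcal/mol in free energy (harmonic, 1 M) above the separated molecules at ωB97M-V/def2-TZVP//B3LYP-D3(BJ)/def2-SVP in the gas phase. For the Grimme case I write a barrier that comes to 31.1 kcal/mol in free energy (low modes after Grimme, 1 M) above the separated molecules at ωB97M-V/def2-TZVP//B3LYP-D3(BJ)/def2-SVP in the gas phase.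

Where does the count start? The two partners can also sit together as a complex, and that minimum is a zero of its own. From it the calculation has a barrier that comes to 21.7 kcal/mol in electronic energy above the complex of the two partners at ωB97M-V/def2-TZVP//B3LYP-D3(BJ)/def2-SVP in the gas phase. The same complex serves as zero for the Grimme treatment, and I note a barrier that comes to 24.4 kcal/mol in free energy (low modes after Grimme, 1 atm) above the complex of the two partners at ωB97M-V/def2-TZVP//B3LYP-D3(BJ)/def2-SVP in the gas phase.

Where does the step lead? The path ends with a reaction energy of -1.5 kcal/mol in electronic energy between the minima at the two ends of the path at ωB97M-V/def2-TZVP//B3LYP-D3(BJ)/def2-SVP in the gas phase. I also have a reaction energy of 4.9 kcal/mol in electronic energy between the minima at the two ends of the path at B3LYP-D3(BJ)/def2-SVP in the gas phase. I finish with a reaction energy of -6.5 kcal/mol in electronic energy between the separate, relaxed molecules of the two sides at ωB97M-V/def2-TZVP//B3LYP-D3(BJ)/def2-SVP in the gas phase. The blind forecast of -6.0 kcal/mol for the reaction energy in electronic energy between the separate, relaxed molecules of the two sides at ωB97M-V/def2-TZVP//B3LYP-D3(BJ)/def2-SVP in the gas phase was 0.5 kcal/mol too high, which counts as a hit.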